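`C[c:2]1[n:7][n:3](C(F)(F)F)[c:8](=O)[o:6]1`

Let us begin with what the reacting atoms carry, as drawn. C2 bears a methyl group. N3 bears a trifluoromethyl group. C8 bears a carbonyl oxygen, which stands outside the ring. N7 and O6 bear no group at all: each is bonded only to its two neighbours in the ring. And who are those neighbours? Walk round the ring and you meet C2, N7, N3, C8 and O6, and then C2 again. That ring has five atoms, and you can see all of them in the reaction as drawn: `C[c:2]1[n:7][n:3](C(F)(F)F)[c:8](=O)[o:6]1>>C[C:2]#[N+:7][N-:3]C(F)(F)F.O=[C:8]=[O:6]`. As drawn, from left to right, this step is a loss of carbon dioxide from a 1,3,4-oxadiazol-2(3H)-one to a nitrile imine.

So what has to happen between these atoms? Take the bonds of the ring one by one and compare them with the two products. C2-O6 breaks. N3-C8 breaks. Those are the two bonds that are lost, and you will notice that they do not share an atom. Cutting the ring at these two places leaves two pieces, so one molecule becomes two. Does any new bond form between atoms that were apart in the reactant? No, none does.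

Now look at each piece in turn. The first piece is the chain of C2, N7 and N3. The methyl group is still on C2, and the trifluoromethyl group is still on N3. C2-N7 rises to a triple bond. The chain now carries a positive formal charge on N7 and a negative formal charge on N3, whereas the reactant as drawn has no formal charges.

The second piece holds C8 and O6, along with the carbonyl oxygen. C8-O6 rises to a double bond. C8 then has two oxygens, each doubly bonded, and this product carries no group of any kind. What, then, do you have to keep in mind for the path? Two bonds break and two bonds change their order, all in the same step.

Counted from the minimum at the reactant end of the path, the energies are electronic, at B3LYP-D3(BJ)/def2-SVP in the gas phase; how far a bond has come is measured by the share made of its change in Wiberg bond order from end to end of the path. 50.2 kcal/mol up to the saddle point, +29.8 kcal/mol from end to end of the path. The saddle point has C2-O6 at 2.17 Å (bond order 0.20) and N3-C8 at 1.87 Å (bond order 0.43). On the mean the two breaking bonds have come 70% of their way at the saddle point; the 44 steps of its class computed alike show a median of 70%, eight of ten between 68% and 70%: this step lies at the upper edge of that span, within a point of its end. Up to a reaction energy of +37.1 kcal/mol, their median, these steps make up the less uphill half, with saddle points at a median of 70%; the other half at 70%: within a point of each other: in this class the two halves do not part; this step is of the less uphill half. Three classes computed alike, in the order of their median reaction energies, each with that median and with the median of how far the bonds have come at its saddle points: a 1,3-dipolar cycloaddition of a nitrile ylide to an alkyne, 47 steps: -91.4 kcal/mol, 16%; a transfer of two hydrogens from formic acid to an imine, drawn as one step, 75 steps: -19.4 kcal/mol, 50%; this step's class, 44 steps: +37.1 kcal/mol, 70%. Of every 100 steps of this step's class 98 have the bond in C2-O6's place further along at the saddle point, 0 the one in N3-C8's place, and in 2 the two are level or no call can be made; for this step no call can be made. In this step's class the bonds have come within 2 points of the class's median in eight of ten or more of the steps: so much to allow for on a next step of the class.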